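Take the groups on the reacting atoms, as you see them drawn in `c1coc(/[CH:2]=[CH:1]/[CH:5]=[CH2:7])c1.O=C(C(F)(F)F)[CH:8]=[CH2:6]>>O=C(C(F)(F)F)[C@H:8]1[C@H:2](c2ccco2)[CH:1]=[CH:5][CH2:7][CH2:6]1`. In the open chain, C2 carries a furan ring and C7 is a methylene end, with C1 and C5 between them. In the second molecule, C8 carries the trifluoroacetyl group and C6 is a methylene end.

What has to change? Two new bonds form, C7-C6 and C2-C8, so a six-membered ring closes through C8, C2, C1, C5, C7 and C6. C1-C5 rises to a double bond, while C1-C2, C5-C7 and C6-C8 each drop to a single bond. The furan ring ends up on C2 and the trifluoroacetyl group on C8, two neighbouring atoms of the new ring.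

The step drawn here, read from left to right, is a Diels-Alder reaction.

Where do the structures come from? The saddle point, exo in shape with the reacting atoms in a ring of six atoms, and the minima on both sides were optimised at B3LYP-D3(BJ)/def2-SVP. Each other level you meet here is a single point on those structures. That leaves two open questions for you: how high is the barrier, and how far does its value differ from level to level?

What follows is electronic energy at B3LYP-D3(BJ)/def2-SVP in the gas phase, with each barrier counted from the separated molecules, wherever nothing else is named. For the barrier, the calculation gives a 2.7 kcal/mol barrier above the separated molecules, in electronic energy at B3LYP-D3(BJ)/def2-SVP in the gas phase. The whole step has a reaction energy that comes to -39.4 kcal/mol between the separate, relaxed molecules of the two sides, in electronic energy at B3LYP-D3(BJ)/def2-SVP in the gas phase.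

Now keep the structures and change the level. What does M06-2X/6-311+G(d,p) make of this saddle point? It comes out with an 8.7 kcal/mol barrier above the separated molecules, in electronic energy at M06-2X/6-311+G(d,p)//B3LYP-D3(BJ)/def2-SVP in the gas phase. With B3LYP-D3(BJ)/def2-SVP as the reference, M06-2X/6-311+G(d,p)//B3LYP-D3(BJ)/def2-SVP gives a barrier, counted from the separated molecules, that is 6.0 kcal/mol higher, in electronic energy in the gas phase. For the whole step, the same geometries yield a reaction energy that comes to -42.5 kcal/mol between the separate, relaxed molecules of the two sides, in electronic energy at M06-2X/6-311+G(d,p)//B3LYP-D3(BJ)/def2-SVP in the gas phase.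

Next comes another functional. What do you get here? On the same geometries, you have a 1.6 kcal/mol barrier above the separated molecules, in electronic energy at PBE0-D3(BJ)/def2-SVP//B3LYP-D3(BJ)/def2-SVP in the gas phase. Those geometries also carry a 6.3 kcal/mol barrier above the complex of the two partners, in electronic energy at PBE0-D3(BJ)/def2-SVP//B3LYP-D3(BJ)/def2-SVP in the gas phase. One caution: in a basis of this size each partner borrows the other's basis functions once the two are close, which lowers the complex and the transition state by a few kcal/mol against the separated molecules (basis-set superposition). The two sides of the step are separated by a reaction energy that comes to -49.4 kcal/mol between the separate, relaxed molecules of the two sides, in electronic energy at PBE0-D3(BJ)/def2-SVP//B3LYP-D3(BJ)/def2-SVP in the gas phase.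

Now hold that functional and change the basis set. What does the barrier read there? The computed value is a 5.0 kcal/mol barrier above the separated molecules, in electronic energy at PBE0-D3(BJ)/def2-TZVP//B3LYP-D3(BJ)/def2-SVP in the gas phase. With B3LYP-D3(BJ)/def2-SVP as the reference, PBE0-D3(BJ)/def2-TZVP//B3LYP-D3(BJ)/def2-SVP gives a barrier, counted from the separated molecules, that is 2.3 kcal/mol higher, in electronic energy in the gas phase. Across the whole step, those same geometries give a reaction energy that comes to -42.4 kcal/mol between the separate, relaxed molecules of the two sides, in electronic energy at PBE0-D3(BJ)/def2-TZVP//B3LYP-D3(BJ)/def2-SVP in the gas phase.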